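The groups at the reacting atoms can be read from the reaction as drawn, `C/[N:3]=[CH:8]/[CH-:5][N+:6]#[C:4]c1ccncc1>>C[n:3]1[cH:8][cH:5][n:6][c:4]1-c1ccncc1`: N3 carries a methyl group, and C4 carries a pyridine ring, attached through the ring carbon opposite the pyridine nitrogen. The step drawn here, read from left to right, is a ring closure of a C-imidoyl nitrile ylide to an imidazole. On the left, `C/[N:3]=[CH:8]/[CH-:5][N+:6]#[C:4]c1ccncc1` is an open chain, neutral overall, with two formal charges on neighbouring atoms: C5, which bears one hydrogen, has the negative charge, and N6 has the positive one. N6 is joined to C4 by a triple bond. On its other side, C5 is joined to C8, a carbon with one hydrogen and a double bond to N3. On the right, `C[n:3]1[cH:8][cH:5][n:6][c:4]1-c1ccncc1` is a neutral imidazole: it has a five-membered ring and no formal charges. One new bond appears on the product side: C4-N3 forms and closes the ring. No bond is gone. In a drawing of the product with alternating single and double bonds, C8-N3 drops to a single bond, C5-C8 rises to a double bond, and C4-N6 drops to a double bond. N3 then has three single bonds, to the methyl carbon, C8 and C4. All energies are electronic energies in the gas phase; by reaction energy is meant the difference between the reactant and the product, each at its lowest located minimum; the two levels differ in how the energy is computed, not in the structures: the geometries are those of B3LYP-D3(BJ)/def2-SVP. From B3LYP/def2-SVP to B3LYP-D3(BJ)/def2-SVP this step's reaction energy goes from -56.2 kcal/mol to -58.8 kcal/mol; that is a shift of -2.6 kcal/mol. In this class, with 77 steps counted, the shift has its median at -2.1 kcal/mol; -3.1 kcal/mol to -0.8 kcal/mol holds eight of ten; this step is among those counted and lies inside that span. As to a further step of the class, the class's rule gives that step's reaction energy at B3LYP-D3(BJ)/def2-SVP as the one at B3LYP/def2-SVP less 2.1 kcal/mol; 1.3 kcal/mol is the margin, that span's farthest reach from its median; the margin is on the shift between the two levels alone, not on how accurate either level is; in this class the margin exceeds half of the median shift (1.3 kcal/mol against 2.1 kcal/mol): eight of ten counted steps shift the same way, by anything from -3.1 kcal/mol to -0.8 kcal/mol, so the rule gives the direction rather than the size. Worked on this step, -56.2 kcal/mol less 2.1 kcal/mol makes -58.3 kcal/mol, where B3LYP-D3(BJ)/def2-SVP gives -58.8 kcal/mol; the two values lie 0.5 kcal/mol apart, inside the margin; if the 2.1 kcal/mol is left out, the gap comes to 2.6 kcal/mol. This step's reaction energy is better taken from ωB97M-V/def2-TZVP, which on the same geometries gives -66.6 kcal/mol.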